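`C[C:9]#[N+:8][N-:3]/[C:4](C)=[N:1]/CC#N`

Methyl groups sit on C9 and on C4, and a cyanomethyl group sits on N1, in `C[C:9]#[N+:8][N-:3]/[C:4](C)=[N:1]/CC#N>>C[c:9]1[n:8][n:3][c:4](C)[n:1]1CC#N`. The step drawn here, read from left to right, is a ring closure of an N-imidoyl nitrile imine to a 4H-1,2,4-triazole. The reactant is an open chain. C9 is the carbon end of the nitrile imine unit and is triply bonded to N8, which carries the formal positive charge. N3 carries the formal negative charge and is singly bonded to C4, the imidoyl carbon, which in turn is doubly bonded to N1. N1 has two neighbours here, C4 and the methylene carbon of the cyanomethyl group. The one bond that forms is C9-N1, and it closes a five-membered ring of C9, N8, N3, C4 and N1. This bond gives N1 a third neighbour. With localised bonds drawn in the product, C9-N8 is a double bond, where the reactant has a triple bond. N3-C4 rises to a double bond, and C4-N1 drops to a single bond. The formal charges on N8 and N3 are absent from the product as drawn. The level is B3LYP-D3(BJ)/def2-SVP throughout, and the kind of energy is electronic; nothing was optimised in a solvent model: the gas-phase geometries are kept, and the energy in such a model is computed on them as they are; a barrier is counted from the reactant at its lowest located minimum. This step has a barrier of 4.7 kcal/mol in the gas phase and one of 6.1 kcal/mol in a conductor-like polarizable continuum model of acetonitrile; that makes a shift of +1.4 kcal/mol. Looking at all 44 counted steps of this class, the median of the shifts is +0.9 kcal/mol, and +0.3 kcal/mol to +1.4 kcal/mol is the span of eight in ten; this step is one of the counted; it lies at the upper edge of that span. When a further step of the class is taken up, its barrier in the gas phase plus 0.9 kcal/mol stands for the one in the conductor-like model of acetonitrile, in most cases within 0.6 kcal/mol, the span's greatest distance from the median; that margin is on the change of medium alone; at 0.6 kcal/mol the margin is over half of the median's 0.9 kcal/mol: the rule says which way the barrier shifts rather than how far. On the present step 4.7 kcal/mol plus 0.9 kcal/mol comes out at 5.6 kcal/mol; the barrier computed in the conductor-like model of acetonitrile is 6.1 kcal/mol, so that 0.5 kcal/mol lies between the two, inside the margin; without the 0.9 kcal/mol of the rule the gap is 1.4 kcal/mol.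

How often such an estimate holds was counted on some computed cases of the class; for further cases it may hold less often.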